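When `CC(C)C1=CCS(=O)(=O)[C@H]1C` gives up its sulfur dioxide, what separates the path to the E-alkene from the path to the Z-alkene?

Start from the drawing, future me. The ring has five members. With labels it is `CC(C)[C:8]1=[CH:4][CH2:6][S:5](=O)(=O)[C@H:7]1C`: S5 is bonded to C6 and C7, C6 is a methylene carbon, C4 and C8 share the ring's double bond, C8 carries the isopropyl group and C7 carries the methyl group. The whole change is `CC(C)[C:8]1=[CH:4][CH2:6][S:5](=O)(=O)[C@H:7]1C>>CC(C)/[C:8]([CH:4]=[CH2:6])=[CH:7]\C.O=[S:5]=O`. Reading the two sides against each other: C6-S5 breaks, C7-S5 breaks, C6-C4 rises to a double bond, C8-C7 rises to a double bond, and C4-C8 drops to a single bond. Sulfur leaves with both its oxygens as `O=S=O`, and the four carbons C6, C4, C8 and C7 remain as an open chain with a double bond at each end.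

So where is the fork? The bonds that change are identical on both paths, so the paths go by name. The E-alkene path ends in `[CH2:6]=[CH:4]/[C:8](=[CH:7]/C)C(C)C`, the Z-alkene path in `[CH2:6]=[CH:4]/[C:8](=[CH:7]\C)C(C)C`. The two products differ in the arrangement of the groups about the new double bond C8-C7.

Three things are open. How far have C6-S5 and C7-S5 stretched at each transition state, and how much of their bond order have they given up? How high is each barrier? And what about the transition state goes with the barrier in this pair?

A note on the measure of bond change: bond orders are Wiberg bond orders in the IAO basis, at B3LYP-D3(BJ)/def2-SVP. Take the E-alkene saddle point, which shows 2.42 Å for C6-S5 and 2.18 Å for C7-S5 at the E-alkene transition state. Here C6-S5 stands at 61% of its change in bond order, and C7-S5 stands at 47% of its change in bond order. The Z-alkene saddle point shows 2.46 Å for C6-S5 and 2.26 Å for C7-S5 at the Z-alkene transition state. Here C6-S5 stands at 63% of its change in bond order, and C7-S5 stands at 53% of its change in bond order. Where along the path do these saddle points stand? The transition state is central in both paths.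

Now the heights. Energies are given in electronic energy at ωB97M-V/def2-TZVP//B3LYP-D3(BJ)/def2-SVP in the gas phase, unless something else is named, and a barrier is counted from the reactant at its lowest located minimum. Both paths begin at `CC(C)C1=CCS(=O)(=O)[C@H]1C`. Setting the two side by side, going from the E-alkene path to the Z-alkene path raises the barrier in electronic energy above the reactant at its lowest located minimum at ωB97M-V/def2-TZVP//B3LYP-D3(BJ)/def2-SVP in the gas phase by 4.6 kcal/mol, from 33.9 kcal/mol to 38.5 kcal/mol. The E-alkene path is favoured over the Z-alkene path, of the paths computed. The same two paths have a second pair of barriers: the barrier in electronic energy above the reactant at its lowest located minimum at B3LYP-D3(BJ)/def2-SVP in the gas phase on the Z-alkene path, 22.7 kcal/mol, is higher than that on the E-alkene path, 19.7 kcal/mol. Then the product sides, each holding an alkene and sulfur dioxide: the reaction energy in electronic energy between the separate, relaxed molecules of the two sides at ωB97M-V/def2-TZVP//B3LYP-D3(BJ)/def2-SVP in the gas phase on the Z-alkene path, 21.5 kcal/mol, is lower than that on the E-alkene path, 23.0 kcal/mol.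

Back to the saddle points, one bond at a time. For the bond from S5 to C6, C6-S5 at the Z-alkene transition state, 2.46 Å, is longer than that bond at the E-alkene transition state, 2.42 Å. How much of its bond order has that bond given up on each path? The share of its change in bond order that C6-S5 has made at the E-alkene transition state, 61%, and that at the Z-alkene transition state, 63%, are about the same. Now the other bond from S5. C7-S5 at the Z-alkene transition state, 2.26 Å, is longer than that bond at the E-alkene transition state, 2.18 Å, and the share of its change in bond order that C7-S5 has made at the E-alkene transition state, 47%, is smaller than that at the Z-alkene transition state, 53%.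

Does the C7-S5 distance at the transition state go along with the barrier here?

In this pair the lower barrier in electronic energy above the reactant at its lowest located minimum at ωB97M-V/def2-TZVP//B3LYP-D3(BJ)/def2-SVP in the gas phase goes with the shorter C7-S5 distance at the transition state.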